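How much of the bond change has happened by the time this step reaches its saddle point?

The reaction as drawn is `c1cc(-[c:3]2nc[cH:1][n:8][n:9]2)co1.CC(C)[C:5]#[CH:2]>>CC(C)[c:5]1[c:3](-c2ccoc2)nc[cH:1][cH:2]1.[N:9]#[N:8]`. The step drawn here, read from left to right, is a Diels-Alder reaction of a triazine or pyridazine with an alkyne in which dinitrogen leaves in the same kinetic step. From the saddle point the path followed at this level leads down to the aromatic ring and dinitrogen and passes the bicyclic adduct's geometry without stopping at a minimum.

Begin with the structures. Partner A is `[cH:1]1cn[c:3](-c2ccoc2)[n:9][n:8]1`, which bears C1, C3, N8 and N9, and partner B is `[CH:2]#[C:5]C(C)C`, which bears C2 and C5. Partner A carries a ring of six atoms with three nitrogens. The furan ring stands on C3, C1 carries a hydrogen and is bonded to N8, and N8 is bonded to N9. In partner B the isopropyl group stands on C5, and C2 carries a hydrogen. Two bonds form, C1-C2 and C3-C5. Two break, C1-N8 and N9-C3. That leaves N8 and N9 to depart as dinitrogen. Do the two new bonds close evenly, and do the two bonds to nitrogen give way in the same measure?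

What do the four bonds look like at the saddle point? The optimised structure has 1.97 Å for C1-C2 and 2.44 Å for C3-C5 and 1.39 Å for C1-N8 and 1.38 Å for N9-C3 at the transition state. Partner A starts from a C1-N8 distance of 1.33 Å at the reactant end of the path and an N9-C3 distance of 1.34 Å.

How far has each bond come? Here by bond order is meant the Wiberg bond order in the IAO basis, by charge the IAO charge, at B3LYP-D3(BJ)/def2-SVP. Of the forming pair, C1-C2 has made 32% of its change in bond order at the transition state, and C3-C5 has made 18% of its change in bond order. Of the breaking pair, C1-N8 has made 19% of its change in bond order, and N9-C3 has made 12% of its change in bond order. Over all four, on average the four forming and breaking bonds stand at 20% of their change in bond order, and the saddle point is early.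

In what sequence do the bonds change? The path runs in two stages through a single transition state, with no minimum between them. Along the path C1-C2 changes before C1-N8, and along the path N9-C3 lags behind C3-C5. For the two bonds to nitrogen, along the path C1-N8 and N9-C3 change together.

What moves in the crossing itself? The saddle point has a single imaginary frequency of 511i cm-1, and C1-C2 makes up 75% of the stretching of the four forming and breaking bonds in the imaginary mode.

Which partner gives electrons? Partner B has given up 0.07 e of charge at the transition state, and partner A has taken up 0.07 e of charge at the transition state. Among the frontier orbitals, the gap from the HOMO of partner A to the LUMO of partner B at B3LYP-D3(BJ)/def2-SVP, 7.5 eV, is larger than the gap from the HOMO of partner B to the LUMO of partner A at B3LYP-D3(BJ)/def2-SVP, 5.1 eV.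

How high is the climb? Unless something else is named, an energy here is an enthalpy at ωB97X-D/def2-TZVP on geometries from B3LYP-D3(BJ)/def2-SVP in the gas phase and a barrier is counted from the complex of the two partners. The calculation gives a barrier that comes to 30.4 kcal/mol in enthalpy above the complex of the two partners at ωB97X-D/def2-TZVP//B3LYP-D3(BJ)/def2-SVP in the gas phase.

What does it cost, in electronic energy, to bend each partner into shape, and what comes back from their contact? The 21.1 kcal/mol of electronic energy to distort partner A, the 14.3 kcal/mol of electronic energy to distort partner B and the electronic interaction energy of -15.7 kcal/mol between them add up to the barrier of 19.7 kcal/mol in electronic energy above the separated molecules at B3LYP-D3(BJ)/def2-SVP in the gas phase.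

Where does the step end? The path closes with a reaction energy that comes to -89.7 kcal/mol in enthalpy between the minima at the two ends of the path at ωB97X-D/def2-TZVP//B3LYP-D3(BJ)/def2-SVP in the gas phase.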